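`[Pd+:3]<-1(<-[P:6](CCC[P:1]1(C)C)(C)C)[CH2:5][CH2:4]c1c(-n2nnn(c2=O)-c2ccccc2)cccc1`

The organic partner is a two-carbon chain, C5-C4, held on Pd3 through its end carbon C5, with an aryl ring on C4. The ortho position of that ring carries a tetrazolinone ring, itself bearing a phenyl group on its far nitrogen. The step reads `[Pd+:3]<-1(<-[P:6](CCC[P:1]1(C)C)(C)C)[CH2:5][CH2:4]c1c(-n2nnn(c2=O)-c2ccccc2)cccc1>>[PdH+:3]<-1<-2(<-[P:6](C)(C)CCC[P:1]1(C)C)<-[CH2:5]=[CH:4]2c1c(-n2c(n(nn2)-c2ccccc2)=O)cccc1`. What happens here is the loss of a beta hydrogen from a cationic palladium alkyl to the metal. In the starting complex Pd3 bears bis(dimethylphosphino)propane. Behind both geometries and energies stands OrbMol v2, which is a neural network potential. An arrow in the drawing marks a ligand atom that lends electrons to the metal, and neighbouring carbons with arrows are held side-on as one unit. By the drawing, Pd3-H4 forms, and C4-H4 breaks; C4 joins Pd3 as part of the bound alkene. Though it is not drawn, at the start H4 and C4 are already held by Pd3, an agostic contact. This is one step of the cycle, from a complex treated as already formed.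

A blind forecast came first, made from the drawing, the type of step and a note on the start, with no number in view. The forecaster took the start as strongly pre-organised, with C4-H4 leaning into the vacant site on Pd3 and already stretched, and judged that a slide of H4 from carbon to metal, with C5 and C4 settling into a side-on alkene, needed little reorganisation and only a small barrier. It reasoned that the strongly donating chelate made the cation rich enough to accept the hydride and back-donate to the alkene, yet the new hydride had to sit opposite P1, and two strong donors facing each other cost energy, which made the step mildly uphill. It judged that the tetrazolinone twisted the aryl ring out of the alkene plane, leaving only modest help from the styrene-like unit, while the substituted carbon C4 held the metal weakly and pressed on the methyl groups on phosphorus. It allowed the ring carbonyl or a ring nitrogen some slight electrostatic help and nothing decisive. It concluded that an uphill step meant a somewhat late saddle, with H4 almost at its final distance from Pd3 and C4-H4 well stretched.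

OrbMol v2 imitates ωB97M-V/def2-TZVPD, and a small network trained at that level on similar steps corrected the electronic energies. The complex carries one positive charge, with no counterion. Counting starts at the starting form, with gas-phase electronic energy. The calculation gives this step a 6.3 kcal/mol barrier. One initial conformer lies behind the barrier. On the barrier the forecaster said 5.5 kcal/mol, which is 0.8 kcal/mol too low. The second minimum sits 4.6 kcal/mol above the first. The guess for the end minus the start, 3.5 kcal/mol, ended up 1.1 kcal/mol too low. One barrier of the step, forward or back, lies near the method's error. Zero-point energy is not part of the electronic energies, and a hydrogen moves in this step.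

The distances carry the rest of the account, beginning with the bond that breaks. C4-H4 is 1.16 Å in the reactant form and 1.69 Å in the transition structure. On C4-H4 at the saddle point the forecaster offered 1.55 Å, which is 0.14 Å too short. Pd3-H4 passes from 1.59 Å in the transition structure to 1.57 Å in the product form. For Pd3-H4 in the transition structure the guess stood at 1.60 Å, 0.01 Å too long. The carbon framework and the metal move together around the forming alkene. Pd3-C4 moves from 2.38 Å in the reactant form to 2.27 Å in the transition structure. Pd3-C5 is 2.15 Å at the saddle, against 2.02 Å in the reactant form and 2.27 Å in the product form. At the transition state C5-C4 is 1.41 Å; it is 1.51 Å in the reactant form and 1.37 Å in the product form. The chelate answers on both of its arms. Pd3-P1 is 2.32 Å in the transition state, against 2.24 Å in the reactant form and 2.36 Å in the product form. Pd3-P6 is 2.29 Å in the transition state, against 2.36 Å in the reactant form and 2.25 Å in the product form. On Pd3, C5 lies opposite P6 at the start and the former H4 opposite P1 at the end; forms with the ligands rearranged were not examined.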